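Every bond and every ring stays intact on both sides of this step, and start and end carry the same drawing: `c1c[cH:3][c:8](-[c:7]2[cH:10]cnc([c:9]2[CH2:4]NS(=O)(c2cc(cc(C(F)(F)F)c2)C(F)(F)F)=O)OCC)[c:2](c1)[F:1]`. The task is to follow a rotation in this molecule and to state its shape and its energy. Both geometries and energies stem from OrbMol v2 (a neural network potential). The framework reads as follows. A pyridine ring carries an ethoxy group on the carbon beside its nitrogen, and from C9 a side arm runs through a sulfonamide nitrogen to a benzene ring bearing trifluoromethyl groups. C7 of the pyridine ring is bonded to C8 of another benzene ring, and that bond is the one that turns. The motion is a biaryl-type turn through the plane. Each ring presents the atoms flanking the turning bond to the other ring, and the passage brings these atoms edge to edge. Around C8-C7, C2 bears a fluorine, C3 bears a hydrogen, C9 bears a methylene carbon and C10 bears a hydrogen.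

The drawing leaves several matters open. Which edge of the turning ring meets which edge of the pyridine ring at the top of the climb? How near do the atoms on those edges come? How far does the twist travel, and do the bond and the ring angle give way? What does the passage cost, and where does the end lie relative to the start? Does the opposite passage enter the calculation?

The answers follow in order, beginning with the geometry. At the transition state C2 faces C10 and C3 faces C9. The twist about C8-C7 reads 9° at the saddle point, against about 55° before the turn and about 75° after the turn. The torsion angle C2-C8-C7-C9 is 170° at the saddle point. Where C2 passes C10, F1···H10 closes to 1.97 Å at the transition state. On the edge where C3 faces C9, the closest contact at the saddle point is H3···H4 at 1.74 Å. The frame around the turning bond gives the next answer. C8-C7 passes from 1.49 Å before the turn to 1.51 Å at the saddle point and to 1.49 Å after the turn. Before the turn the angle C2-C8-C7 is 121°, at the saddle point 123°, after the turn 121°.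

The potential was trained to match ωB97M-V/def2-TZVPD. The three geometries now receive their energies. Barriers start from the starting minimum, in gas-phase electronic energy. The turn costs a climb of 12.7 kcal/mol to the saddle point. A single starting conformer underlies the barrier. The energy profile also carries a return barrier of 10.9 kcal/mol. Counted from the start, the final form is 1.8 kcal/mol higher. The passage with C2 facing C9 was not computed.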